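Start with what is attached around the reacting atoms in `C/C(c1ccncc1)=[C:5]1\[CH2:3][C:4](=O)[O:8]1>>CC(c1ccncc1)=[C:5]=[O:8].O=[C:4]=[CH2:3]`. The step drawn here, read from left to right, is a [2+2] cycloreversion of a 4-alkylidene beta-lactone to two ketenes.

In the reactant, `C/C(=[C:5]1\[CH2:3][C:4](=O)[O:8]1)c1ccncc1`, C5 carries the ring oxygen O8, the methylene carbon C3, and a double bond leading out of the ring to a carbon that bears a methyl group and a pyridine ring, joined at the position opposite the ring nitrogen. C3 has two hydrogens and links C5 to C4. C4 is the carbonyl carbon of the lactone, and it is bonded to O8. The atoms C3, C4, C5 and O8 make up a four-membered ring.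

The product side holds two separate molecules. One is the substituted ketene `CC(c1ccncc1)=[C:5]=[O:8]`, where C5 has a double bond to O8 and a double bond to the carbon with the methyl group and the pyridine ring. The other is the unsubstituted ketene `O=[C:4]=[CH2:3]`, with C3 as its methylene end and C4 carrying the carbonyl oxygen.

C3-C5 breaks and C4-O8 breaks, on opposite edges of the ring. No new bond joins two atoms that were apart in the reactant. C3-C4 rises to a double bond, and O8-C5 rises to a double bond.

All energies are electronic energies in the gas phase; the geometries come from B3LYP-D3(BJ)/def2-SVP and stay the same at both levels; each reaction energy is taken between the separate, relaxed molecules of the two sides. From B3LYP-D3(BJ)/def2-SVP to B3LYP-D3(BJ)/def2-TZVP this step's reaction energy goes from 28.4 kcal/mol to 21.6 kcal/mol; the shift is -6.8 kcal/mol. Over 54 counted steps of this class, the same change of level shifts the reaction energy by -6.3 kcal/mol in the median, by -7.4 kcal/mol to -6.0 kcal/mol in eight of ten; this step, one of those counted, lies inside that span. For a further step in this class, take 6.3 kcal/mol off its reaction energy at B3LYP-D3(BJ)/def2-SVP to estimate the one at B3LYP-D3(BJ)/def2-TZVP; 1.1 kcal/mol is the margin, as far as that span reaches from the median; that margin is on the change of level alone. On this step: 28.4 kcal/mol less 6.3 kcal/mol gives 22.1 kcal/mol; at B3LYP-D3(BJ)/def2-TZVP the calculation gives 21.6 kcal/mol, a gap of 0.5 kcal/mol, inside the margin. On the same geometries the more reliable ωB97M-V/def2-TZVP gives this step a reaction energy of +27.9 kcal/mol.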